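What could the forecaster see, and what was hidden from it? It saw the reactant `C[C:9](C)([O:6]N)[C:8](O)=[O:5]`, the product `C[C:9]1(C)[O:5][C:8]1(O)[O:6]N`, and the list of bonds that change. It saw no energy, no length and no bond order. As drawn, the aminooxy oxygen O6 sits on the quaternary carbon C9, next to the carboxyl carbon C8. In the product O6 stands on C8, and the former carbonyl oxygen O5 bridges C8 and C9 in a ring of three atoms. C9-O6 breaks. C8-O6 forms. C9-O5 forms. The reacting atoms at the saddle point make a ring of four atoms.

The forecaster reasoned that giving up a carbonyl group for a small ring should cost a great deal of energy. It reasoned that so costly a step should have a late transition state, and that its geometry would already lie close to the product. The two methyl groups on C9 were expected to support positive charge there as the aminooxy group leaves, and O5 was expected to trap that carbon. The forecaster thought that the electronic reorganisation would be extensive, so it expected a very high barrier. From the late geometry the forecaster inferred that the new bond from O5 to C9 should be close to its final length, and that the departing oxygen should be stretched away from C9 but still attached.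

What has to be known first is where the atoms stand at the saddle point. Take the ring-closing contact: the optimised structure has C9-O5 at 2.22 Å at the transition state, against C9-O5 at 1.47 Å at the product end of the path. The blind forecast of 1.85 Å for C9-O5 at the transition state came out 0.37 Å too short. What of the bond that is given up? It starts with C9-O6 at 1.45 Å at the reactant end of the path and the saddle point shows C9-O6 at 2.30 Å at the transition state. On that distance, the forecast of 2.05 Å for C9-O6 came out 0.25 Å too short. The third contact remains, and here the calculation finds C8-O6 at 1.55 Å.

Lengths alone do not say how much bonding is present. A convention is needed for that: the charges are IAO charges and the bond orders are of Wiberg's kind, in the IAO basis, at B3LYP-D3(BJ)/def2-SVP. By this count, C9-O6 has made 80% of its change in bond order at the transition state, and C8-O6 has made 69% of its change in bond order. For the ring closure, C9-O5 has made 28% of its change in bond order. The carbonyl bond itself carries a bond order of 1.31 for C8-O5. And over the whole set, the three forming and breaking bonds have made 59% of their change in bond order on average. As for the place of the saddle point along the path, the blind forecast that the transition state would be late does not hold: the saddle point is central.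

Is this really one saddle point of one event? The structure has a single imaginary frequency of 377i cm-1, and along the path the bonds change in one stage.

How high does it lie? A convention must again be fixed: energies are given in electronic energy at ωB97M-V/def2-TZVP//B3LYP-D3(BJ)/def2-SVP in the gas phase, unless something else is named, and a barrier is counted from the minimum at the reactant end of the path. The cost of the product side is a reaction energy in electronic energy between the minima at the two ends of the path at ωB97M-V/def2-TZVP//B3LYP-D3(BJ)/def2-SVP in the gas phase that comes to 26.2 kcal/mol. Does the height depend on the functional? One answer is a 67.2 kcal/mol barrier in electronic energy above the minimum at the reactant end of the path at B3LYP-D3(BJ)/def2-SVP in the gas phase. Another is a 74.5 kcal/mol barrier in electronic energy above the minimum at the reactant end of the path at M06-2X/def2-TZVP//B3LYP-D3(BJ)/def2-SVP in the gas phase. The reference value is a 71.3 kcal/mol barrier in electronic energy above the minimum at the reactant end of the path at ωB97M-V/def2-TZVP//B3LYP-D3(BJ)/def2-SVP in the gas phase. The blind forecast of 62.0 kcal/mol for the barrier in electronic energy above the minimum at the reactant end of the path at ωB97M-V/def2-TZVP//B3LYP-D3(BJ)/def2-SVP in the gas phase came out 9.3 kcal/mol too low.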